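Let us begin with what the forecaster could see, and what not. It had the two drawn structures, the list of bonds that change, and the method. It had no number from the calculation. The starting material is `[H]/N=[C:6](\C[C:3](C)=[O:2])[NH:7]C`, an open chain in which C6 bears the imine nitrogen and the methylamino nitrogen N7, and one methylene away sits the ketone carbon C3 with its oxygen O2. The product is `[H]/N=[C:6]1\C[C@:3](C)([NH:7]C)[O:2]1`, a ring of four atoms as drawn, made of O2, C3, the methylene carbon and C6.

We read the changes straight off the drawings. N7-C3 forms. C6-O2 forms. N7-C6 breaks. C3-O2 drops to a single bond. So N7 moves from one carbon to the other while O2 takes its place on C6.

Now the forecaster's reasoning, in brief. The forecaster reasoned that giving up the ketone double bond and the conjugation of C6 with its two nitrogens should cost energy. It reasoned that closing so small a ring would cost still further energy. The forecaster concluded that the product should lie above the starting material, and that the saddle point would therefore come late. It expected the forming C6-O2 contact to be already rather short there, and it expected N7-C6 to be clearly stretched yet still within reach. The forecaster argued that moving all these bonds at once, along approach paths that would suit neither N7 nor O2, should make the barrier very high. In the forecaster's view the imine on C6 could help that carbon to accept O2 only slightly.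

We turn to the optimised saddle point, where the reacting atoms N7, C3, O2 and C6 form a ring of four atoms. We start with the oxygen side. The geometry has C6-O2 measuring 1.96 Å at the transition state, against C6-O2 measuring 1.37 Å at the product end of the path. The blind forecast of 1.85 Å for C6-O2 at the transition state is 0.11 Å shorter than the calculated value and counts as a hit.

On the nitrogen side the departing bond starts with N7-C6 measuring 1.37 Å at the reactant end of the path, and the saddle point shows N7-C6 measuring 1.94 Å at the transition state. For this distance, the forecast of 2.05 Å for N7-C6 is 0.11 Å longer than the calculated value and counts as a hit. The new bond of N7 is the remaining length, with N7-C3 measuring 1.53 Å.

How far have the bonds come? A word on terms: by bond order is meant the Wiberg bond order in the IAO basis, by charge the IAO charge, at B3LYP-D3(BJ)/def2-SVP. Bond by bond, N7-C3 has covered 82% of the way to its product bond order at the transition state, and C6-O2 has covered 36% of the way to its product bond order. For the breaking bond, N7-C6 has covered 65% of the way to its product bond order. On average the three forming and breaking bonds stand at 61% of their change in bond order. As for where the saddle point sits, the blind forecast that the transition state would be late holds: the transition state is late.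

What moves at the top of the path? The structure has a single imaginary frequency of 494i cm-1. In that mode, of the stretching of the three forming and breaking bonds in the imaginary mode, N7-C6 makes up 49%, and of the stretching of the three forming and breaking bonds in the imaginary mode, C6-O2 makes up 46%.

That leaves the energies, and we fix our convention before we write any on the board: barriers are counted from the minimum at the reactant end of the path; unless something else is named they are given in electronic energy, in the gas phase, at ωB97M-V/def2-TZVP//B3LYP-D3(BJ)/def2-SVP. Between the two ends we find a reaction energy in electronic energy between the minima at the two ends of the path at ωB97M-V/def2-TZVP//B3LYP-D3(BJ)/def2-SVP in the gas phase that comes to 18.6 kcal/mol. The climb to the saddle point is a barrier in electronic energy above the minimum at the reactant end of the path at ωB97M-V/def2-TZVP//B3LYP-D3(BJ)/def2-SVP in the gas phase that comes to 79.6 kcal/mol. Set beside it, the blind forecast of 58.0 kcal/mol for the barrier in electronic energy above the minimum at the reactant end of the path at ωB97M-V/def2-TZVP//B3LYP-D3(BJ)/def2-SVP in the gas phase lies 21.6 kcal/mol under the calculated value.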